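You asked what actually happens in this step, so take the drawing and walk along it from the far end: `[Pd+:6]([c:1]1ncc(cc1OC)N1C[C@H]2[C@@H](CC1)CN2)(<-[OH:4][B-:5]1([c:3]2ccc(cc2)F)OCCO1)<-[P:2](C1CCCCC1)(C1CCCCC1)C1CCCCC1>>[Pd:6](<-[P:2](C1CCCCC1)(C1CCCCC1)C1CCCCC1)([c:3]1ccc(cc1)F)(<-[OH:4][B:5]1OCCO1)[c:1]1ncc(N2CC[C@@H]3[C@@H](NC3)C2)cc1OC` The neural network potential OrbMol v2 produced both geometries and energies. At the left of the starting form sits a four-membered ring with a free amine nitrogen. That ring shares a carbon-carbon bond with a six-membered ring, and the nitrogen of the six-membered ring is bonded to a pyridine. Follow the pyridine around and you reach C1, the carbon bonded to Pd6, with the ring nitrogen on one side and a methoxy group on the other. The amine sits across the pyridine from C1. Pd6 carries tricyclohexylphosphine through P2. The remaining arrow comes from O4, a hydroxy oxygen that is also bonded to B5. Count the bonds on B5: O4, two oxygens of a five-membered ring built from ethylene glycol, and C3 of a para-fluorophenyl group. The drawing puts a negative charge on B5 and a positive charge on Pd6.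

Which group moves? C3 leaves B5 for Pd6. The step is a transmetalation from boron to palladium. The end structure still holds O4 on Pd6 through its arrow, and the pyridine stays on the metal. The drawing leaves the geometry open. Only this step of the coupling was computed, starting from the bound boronate.

Where is C3 before the step begins? C3 already touches Pd6 at the start, though the drawing shows no bond between the two. Which atoms lie across the metal from each other? Around Pd6, C3 faces P2 and O4 faces C1 at the top. How do the two bonds in play run? At the top Pd6-C3 comes to 2.15 Å; it is 2.37 Å at the outset and 2.04 Å at the finish. At the outset C3-B5 is 1.64 Å, at the top 2.01 Å. And the two partners that stay? Pd6-C1 keeps the value 1.97 Å from start to end, and Pd6-O4 moves from 2.15 Å at the outset to 2.18 Å at the top. What happens to the angles at the metal? The angle C1-Pd6-C3 passes from 106° through 90° at the top to 83°. At the top the angle C1-Pd6-O4 comes to 169°; it is 173° at the outset and 173° at the finish. What becomes of the boron centre? The sum of the three oxygen-boron-oxygen angles at B5 moves from 324° through 342° at the top to 360°. The potential mimics ωB97M-V/def2-TZVPD.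

Now for the energies. Gas-phase electronic energy is meant, counted from the starting form, if nothing else is said. The path crosses a saddle point 12.3 kcal/mol above the start in electronic energy and carries 11.8 kcal/mol as the free energy of activation at 298 K (low modes after Grimme). The path began from one initial conformer. Where does the step finish? End minus start is 0.5 kcal/mol in electronic energy, too little to call one the lower. In free energy at 298 K the end lies at 0.2 kcal/mol against the start.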